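Here is the drawing a forecaster was handed, and you have the same one in front of you now: `CC(=O)[N-:7]/[N+:1](C)=[N:9]/C.C1[CH:6]=[CH:8]1>>CC(=O)[N:7]1[N:1](C)[N:9](C)[C@@H:6]2C[C@H:8]12`. The forecaster thought first of a three-atom nitrogen dipole adding across the carbon-carbon double bond of a small ring. The step drawn here, read from left to right, is a 1,3-dipolar cycloaddition of an azimine to an alkene. Partner A is `C/[N:9]=[N+:1](\C)[N-:7]C(C)=O`, which bears N1, N7 and N9, and partner B is `[CH:8]1=[CH:6]C1`, which bears C6 and C8.

Read the structures with me before anyone reasons about energy. What sits where? In partner A, the acetyl group stands on N7, a methyl group on the middle atom N1, and another methyl group on N9. In partner B, a methylene group bridges C6 and C8. Which bonds must form? Two of them: N9-C6 and N7-C8. The N9-N1 double bond drops to a single bond, and so does the C6-C8 double bond. The product as drawn holds a five-membered ring of three nitrogen atoms and two carbon atoms, fused to a three-membered ring.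

Now put yourself in the forecaster's seat. How high should the climb be? The forecaster reasoned that turning the double bond of the small ring into a single bond should contribute strongly to the driving force. The forecaster pictured partner A as a rather electron-rich dipole. It thought the frontier orbitals of that dipole and of partner B should interact well. The forecaster concluded that the barrier would be low because the step should be strongly exothermic and the partners should be well suited to each other.

What about the two forming bonds? The forecaster argued that the acetyl group would draw density away from N7 through the carbonyl. That should leave N7 as the less nucleophilic end of the dipole. The forecaster expected N9 with its lone methyl group to stay the more nucleophilic end. It reasoned that N9-C6 would be the shorter forming bond at the transition state and that N7-C8 would be the longer one. And how far along the path should the saddle point sit? The forecaster inferred that so exothermic a step should have an early transition state, with both forming bonds still long.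

You have the reasoning, so let us turn to the calculation. A word on bookkeeping comes first: barriers are counted from the separated molecules; unless something else is named they are given in electronic energy with zero-point energy, in the gas phase, at ωB97M-V/def2-TZVP//B3LYP-D3(BJ)/def2-SVP. So how high is the climb? The calculation gives a barrier in electronic energy with zero-point energy above the separated molecules at ωB97M-V/def2-TZVP//B3LYP-D3(BJ)/def2-SVP in the gas phase that comes to 7.8 kcal/mol. The blind forecast of 10.0 kcal/mol for the barrier in electronic energy with zero-point energy above the separated molecules at ωB97M-V/def2-TZVP//B3LYP-D3(BJ)/def2-SVP in the gas phase came out 2.2 kcal/mol too high. And what does the whole step release? The two sides of the drawing stand apart by a reaction energy of -65.7 kcal/mol in electronic energy with zero-point energy between the separate, relaxed molecules of the two sides at ωB97M-V/def2-TZVP//B3LYP-D3(BJ)/def2-SVP in the gas phase.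

Next, the shape of the path. The path has a single stage, and its saddle point carries a single imaginary frequency of 289i cm-1. The saddle point here is endo: the methylene group bonded to C6 and C8 points to the side of the dipole's middle atom, N1.

Take the methyl-bearing end of the dipole. The optimised structure has an N9-C6 distance of 2.19 Å at the transition state. The forecast of 2.15 Å for N9-C6 came out 0.04 Å too short, which counts as a hit. Now cross to the acetyl-bearing end, where the same structure has an N7-C8 distance of 2.20 Å. The forecast of 2.30 Å for N7-C8 came out 0.10 Å too long, which counts as a hit. How do the two distances sit beside each other? N9-C6 at the transition state, 2.19 Å, and N7-C8, 2.20 Å, are about the same. For scale, the path closes on an N9-C6 distance of 1.44 Å at the product end of the path and an N7-C8 distance of 1.44 Å.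

Distances are one ruler, and electrons are another. Bond orders are Wiberg bond orders in the IAO basis and charges are IAO charges, at B3LYP-D3(BJ)/def2-SVP. At the saddle point you find an N9-C6 bond order of 0.31 at the transition state and an N7-C8 bond order of 0.28. Alongside these stand an N9-N1 bond order of 1.38 and a C6-C8 bond order of 1.55. Where does the charge sit on each partner? The saddle point shows a net charge of 0.01 e on partner A at the transition state and a net charge of -0.01 e on partner B at the transition state. Now watch the motion across the saddle point: N9-C6 makes up 58% of the stretching of the two forming bonds in the imaginary mode, and N7-C8 makes up 42% of the stretching of the two forming bonds in the imaginary mode.

How far have the new bonds come? N9-C6 has made 29% of its change in bond order at the transition state, and N7-C8 has made 27% of its change in bond order. N9-C6 and N7-C8 are about equally far along at the transition state. On average the two forming bonds stand at 28% of their change in bond order at the transition state. As for where the saddle point stands on the path, the blind forecast that the transition state would be early holds: the saddle point is early.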